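`C[Si](C)(C)[N:2]=[N+:6]=[N-:7].C/[CH:1]=[CH:4]/C>>C[Si](C)(C)[N:2]1[N:6]=[N:7][C@H:4](C)[C@H:1]1C`

`C[Si](C)(C)[N:2]=[N+:6]=[N-:7].C/[CH:4]=[CH:1]/C=O>>C[Si](C)(C)[N:2]1[N:6]=[N:7][C@@H:4](C)[C@@H:1]1C=O`

Taken from left to right as drawn, the one reaction is a 1,3-dipolar cycloaddition of an azide to an alkene and so is the other.

The same azide stands on the left-hand side of the methyl member and of the formyl member: a chain of N2, N6 and N7 with a trimethylsilyl group on N2, a positive formal charge on N6 and a negative one on N7. Beside it stands an alkene with its double bond between C1 and C4, and C4 carries a methyl group. The right-hand side of each member is one molecule with a ring of five atoms: N2, N6, N7, C4 and C1. This ring has two bonds that the left-hand side lacks, the new bonds N2-C1 and N7-C4. Gone are the double bonds N2-N6 and C1-C4: each drops to a single bond. The formal charges on N6 and N7 are gone as well. The one group that is changed is the group on C1: a methyl group in the methyl member, a formyl group in the formyl member. On both sides it stands directly on C1, an atom whose bonds change: on the left-hand side a carbon of the double bond, on the right-hand side the ring carbon bonded to N2 and C4.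

Structures are not part of the comparison: reactants and products are those optimised at B3LYP-D3(BJ)/def2-SVP for both levels; two reaction energies within 1.0 kcal/mol of each other are too close to call; otherwise the more negative one is named as the lower; the reaction energies compared are electronic ones, for the gas phase; a reaction energy is, for both members, the difference between the separate, relaxed molecules of the two sides, left-hand side subtracted from right-hand side. At B3LYP-D3(BJ)/def2-SVP, -22.1 kcal/mol is computed as the reaction energy of the methyl member, -17.2 kcal/mol as that of the formyl member, so that the methyl member lies 4.9 kcal/mol lower. The methyl member has a reaction energy of -15.7 kcal/mol at B3LYP-D3(BJ)/def2-TZVP, the formyl member one of -10.4 kcal/mol, so that the methyl member lies 5.3 kcal/mol lower. On paper, the formyl member's reaction forwards and the methyl member's backwards add up to an exchange, whose energy is the formyl member's reaction energy less the methyl member's. The step from B3LYP-D3(BJ)/def2-SVP to B3LYP-D3(BJ)/def2-TZVP changes the reaction energy of the methyl member by +6.4 kcal/mol and that of the formyl member by +6.8 kcal/mol; that takes the difference from +4.9 kcal/mol to +5.3 kcal/mol: a change of 0.4 kcal/mol. Within the class (490 counted pairs from 505 reactions), one reaction energy shifts by 6.8 kcal/mol and a pair's difference by 0.4 kcal/mol (median sizes); in eight pairs out of ten the difference changes by 0.9 kcal/mol at most; a lower member can be named at B3LYP-D3(BJ)/def2-SVP in 350 pairs: at B3LYP-D3(BJ)/def2-TZVP the same member is lower in 299, the other in 1, and the call is too close in 50; this pair is part of that count. For a pair of the class that was not counted, the difference at B3LYP-D3(BJ)/def2-SVP is kept as the estimate at B3LYP-D3(BJ)/def2-TZVP, with 0.9 kcal/mol either way covering eight cases out of ten; of the 350 ranked pairs the ranking survives in 299; for a single reaction energy the median shift is 6.8 kcal/mol, two times the difference's 0.4 kcal/mol or more; whether either level is right in itself, these counts do not say. In this pair the difference changes by 0.4 kcal/mol, within the rule's 0.9 kcal/mol; the ranking is the same both times: the methyl member lies lower at B3LYP-D3(BJ)/def2-SVP and at B3LYP-D3(BJ)/def2-TZVP.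

How often such an estimate holds was counted on some computed cases of the class; for further cases it may hold less often.

On the same geometries the more reliable ωB97M-V/def2-TZVP gives reaction energies of -25.4 kcal/mol for the methyl member and -20.7 kcal/mol for the formyl member.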